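How high is the barrier of this step, and how much does the number depend on the level of theory?

The bonds to be made and broken stand in the reaction as drawn, `C[S@@:2](=[O:8])[C:3]1(c2ccco2)CCC[CH2:5]1>>C[S:2][OH:8].c1coc([C:3]2=[CH:5]CCC2)c1`. H5-O8 forms, H5-C5 breaks and C3-S2 breaks. Read the left side atom by atom: S2 carries a methyl group, O8 and C3. C3 belongs to a five-membered carbon ring and also bears a furan ring. C5 is its neighbour in that ring and holds H5. On the right, S2 keeps its methyl group and O8, S2-O8 drops to a single bond, and O8 now holds the former H5. The carbon ring keeps its five atoms, C5-C3 rises to a double bond, and the furan ring stays on C3. The step drawn here, read from left to right, is a sulfoxide syn elimination.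

The saddle point and the minima on both sides were optimised at B3LYP-D3(BJ)/def2-SVP. Every other level below is a single point on those geometries.

Two questions are open. How high does the saddle point stand above the reactant at each level? And what energy separates the two sides at each level?

Unless something else is named, an energy here is an electronic energy at B3LYP-D3(BJ)/def2-SVP in the gas phase and a barrier is counted from the reactant at its lowest located minimum. Begin with the level of the geometry. The calculation gives the step a 15.4 kcal/mol barrier above the reactant at its lowest located minimum, in electronic energy at B3LYP-D3(BJ)/def2-SVP in the gas phase. The balance between the two sides is an 8.7 kcal/mol reaction energy between the separate, relaxed molecules of the two sides, in electronic energy at B3LYP-D3(BJ)/def2-SVP in the gas phase.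

Now keep the geometries and turn to PBE0-D3(BJ)/def2-SVP. This single point yields an 18.4 kcal/mol barrier above the reactant at its lowest located minimum, in electronic energy at PBE0-D3(BJ)/def2-SVP//B3LYP-D3(BJ)/def2-SVP in the gas phase. Between the two sides it places a 12.6 kcal/mol reaction energy between the separate, relaxed molecules of the two sides, in electronic energy at PBE0-D3(BJ)/def2-SVP//B3LYP-D3(BJ)/def2-SVP in the gas phase. In electronic energy in the gas phase, the change from B3LYP-D3(BJ)/def2-SVP to PBE0-D3(BJ)/def2-SVP//B3LYP-D3(BJ)/def2-SVP raises the barrier, counted from the reactant at its lowest located minimum, by 3.0 kcal/mol.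

Two levels share a functional, so take them one basis set after the other. Start with M06-2X/6-31G(d). Here the step carries a 25.5 kcal/mol barrier above the reactant at its lowest located minimum, in electronic energy at M06-2X/6-31G(d)//B3LYP-D3(BJ)/def2-SVP in the gas phase. The two sides are separated by a 10.6 kcal/mol reaction energy between the separate, relaxed molecules of the two sides, in electronic energy at M06-2X/6-31G(d)//B3LYP-D3(BJ)/def2-SVP in the gas phase. In electronic energy in the gas phase, the change from B3LYP-D3(BJ)/def2-SVP to M06-2X/6-31G(d)//B3LYP-D3(BJ)/def2-SVP raises the barrier, counted from the reactant at its lowest located minimum, by 10.1 kcal/mol.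

Now for M06-2X/6-311+G(d,p). This single point brings a 24.7 kcal/mol barrier above the reactant at its lowest located minimum, in electronic energy at M06-2X/6-311+G(d,p)//B3LYP-D3(BJ)/def2-SVP in the gas phase. The balance between the two sides is a 7.1 kcal/mol reaction energy between the separate, relaxed molecules of the two sides, in electronic energy at M06-2X/6-311+G(d,p)//B3LYP-D3(BJ)/def2-SVP in the gas phase. In electronic energy in the gas phase, the change from B3LYP-D3(BJ)/def2-SVP to M06-2X/6-311+G(d,p)//B3LYP-D3(BJ)/def2-SVP raises the barrier, counted from the reactant at its lowest located minimum, by 9.3 kcal/mol.

The remaining level is ωB97X-D/6-311+G(d,p). On the same geometries the step carries a 24.5 kcal/mol barrier above the reactant at its lowest located minimum, in electronic energy at ωB97X-D/6-311+G(d,p)//B3LYP-D3(BJ)/def2-SVP in the gas phase. Between the two sides stands an 8.0 kcal/mol reaction energy between the separate, relaxed molecules of the two sides, in electronic energy at ωB97X-D/6-311+G(d,p)//B3LYP-D3(BJ)/def2-SVP in the gas phase. In electronic energy in the gas phase, the change from B3LYP-D3(BJ)/def2-SVP to ωB97X-D/6-311+G(d,p)//B3LYP-D3(BJ)/def2-SVP raises the barrier, counted from the reactant at its lowest located minimum, by 9.1 kcal/mol.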